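Look first at what the drawing gives you: `CC/[N:7]=[C:9](\C)[N:3](C1CC1)[C:4](C)=O>>CC[N:7](/[C:9](C)=[N:3]/C1CC1)[C:4](C)=O`. On N3 you find an acetyl group, whose carbonyl carbon is C4, and beside it a cyclopropyl group. N3 is also joined to C9, which carries a methyl group and a double bond to N7, and N7 bears an ethyl group. What moves? The acetyl group crosses from one nitrogen to the other: C4-N7 forms and C4-N3 breaks, while N3-C9 rises to a double bond and C9-N7 drops to a single bond. Now swap one group. In `CC/[N:7]=[C:9](\C)[N:3]([C:4](C)=O)C(F)F` a difluoromethyl group stands on N3 where the cyclopropyl group stood. Notice where the change sits: on the atom that loses a bond, next to both C4 and C9.

What can you foresee from the structures alone? The forecaster reasoned that the cyclopropyl group would keep N3 rich in electrons and the C4-N3 bond firm. It reasoned that the difluoromethyl group would drain density from N3 and leave C4 more open to N7. The forecaster argued that the ethyl side would add nothing to the difference between the members. The forecaster expected the difluoromethyl member to reach its transition state more easily. It judged that the group on N3 would open a definite gap between the two barriers.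

Before any number, one convention: unless something else is named, an energy here is an electronic energy at ωB97M-V/def2-TZVP on geometries from B3LYP-D3(BJ)/def2-SVP in the gas phase, and a barrier is counted from the reactant at its lowest located minimum. Now the calculation on the two barriers: the blind forecast that the difluoromethyl member would have the lower barrier holds: the barrier in electronic energy above the reactant at its lowest located minimum at ωB97M-V/def2-TZVP//B3LYP-D3(BJ)/def2-SVP in the gas phase for the cyclopropyl member, 32.7 kcal/mol, is higher than that for the difluoromethyl member, 27.3 kcal/mol. The blind forecast of 4.0 kcal/mol for the gap by which the difluoromethyl member would lie below the other, both barriers taken in electronic energy above the reactant at its lowest located minimum at ωB97M-V/def2-TZVP//B3LYP-D3(BJ)/def2-SVP in the gas phase, came out 1.4 kcal/mol too small, which counts as a hit. Side by side in the calculation, the barrier in electronic energy above the reactant at its lowest located minimum at ωB97M-V/def2-TZVP//B3LYP-D3(BJ)/def2-SVP in the gas phase of the difluoromethyl member lies 5.4 kcal/mol below that of the cyclopropyl member.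

Now step to each transition state and take the bonds one at a time. Bond orders are Wiberg bond orders in the IAO basis, at B3LYP-D3(BJ)/def2-SVP. How far has the bond to the changed nitrogen, C4-N3, gone? The share of its change in bond order that C4-N3 has made at the transition state of the difluoromethyl member, 47%, is larger than that at the transition state of the cyclopropyl member, 41%. Inside the difluoromethyl member, how do the two bonds at C4 stand against each other? C4-N3 and C4-N7 are about equally far along at the transition state of the difluoromethyl member. And the incoming bond, C4-N7, across the pair? The two members are about the same in the mean share of their change in bond order that the two forming and breaking bonds have made and the share of its change in bond order that C4-N7 has made, all at the transition state. How evenly do the forming and the breaking bond change in each member? The synchronicity at the transition state of the cyclopropyl member, 0.93, is smaller than that at the transition state of the difluoromethyl member, 1.00. Where on the path do you find the transition states? The transition state is central in both members. And where does the step end? The reaction energy in electronic energy between the reactant and the product, each at its lowest located minimum at ωB97M-V/def2-TZVP//B3LYP-D3(BJ)/def2-SVP in the gas phase for the cyclopropyl member, -2.0 kcal/mol, is higher than that for the difluoromethyl member, -4.0 kcal/mol. One more pair of barriers remains for you to read. The barrier in electronic energy above the reactant at its lowest located minimum at B3LYP-D3(BJ)/def2-SVP in the gas phase for the difluoromethyl member, 26.8 kcal/mol, is lower than that for the cyclopropyl member, 29.9 kcal/mol.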